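The bonds to be made in `[CH:9]#[N+:3][CH2-:7].C[C:4](C)=[CH:8]C#N>>C[C:4]1(C)[CH:9]=[N:3][CH2:7][C@@H:8]1C#N` are C9-C4 and C7-C8, and C4-C8 drops to a single bond. No bond is drawn as breaking outright. On the left stand two molecules. One is a chain of three heavy atoms: C9 is a CH carbon triply bonded to N3, N3 bears a formal plus charge, and C7 is a methylene end with a formal minus charge. The other is an alkene with a cyano group. Its C4 carries two methyl groups and no hydrogen, and its C8 carries one hydrogen and the cyano group.

Each end of the chain has to find one end of the alkene. The drawing pairs them this way: the CH end C9 goes to C4, the carbon with the two methyl groups, and the methylene end C7 goes to C8, the carbon with the cyano group. Those two new bonds tie the chain to the alkene at both its ends. Counting round the product gives C4, C9, N3, C7, C8 and back to C4, a ring of five atoms.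

The carbon-nitrogen triple bond of the left side appears as a carbon-nitrogen double bond in the ring. The formal charges on N3 and C7 are gone from the product, where the nitrogen has two ring neighbours. The cyano group stays outside the ring, as a substituent on C8, with its own triple bond drawn the same on both sides of the arrow. C4 ends up as a ring carbon with four carbon neighbours: its two methyl groups, C9 and C8. C8 ends up with four different neighbours, hydrogen, the cyano carbon, C4 and C7, and the drawing gives it a defined configuration. C7 is now a ring methylene between N3 and C8. C9 keeps its one hydrogen.

Energies are electronic, at B3LYP-D3(BJ)/def2-SVP; the barrier is counted from the complex of the two partners; each number in a solvent rests on single points at the gas-phase geometries and is set against the gas phase; 0.5 kcal/mol or less counts as about the same. The calculation gives a barrier of 9.3 kcal/mol in the gas phase. For acetonitrile, the conductor-like model lowers the barrier by 1.8 kcal/mol; SMD lowers it by 1.6 kcal/mol. For toluene, the conductor-like model lowers the barrier by 0.9 kcal/mol; SMD lowers it by 0.8 kcal/mol. Acetonitrile leaves the barrier 0.9 kcal/mol below where toluene leaves it, both in the conductor-like model. Charges are IAO charges. The labelled atoms are C9, N3 and C7 of the three-atom chain and C4 and C8 of the alkene, and at them C9-C4 and C7-C8 form and C4-C8 drops to a single bond. Signs aside, the labelled atoms bear 0.19 e less charge at the transition state than at the reactant end of the path. Take the 7,221 steps computed alike whose labelled atoms bear over 0.10 e less charge, signs aside, at the transition state: in every 100 of them acetonitrile in the conductor-like model lowers the barrier in 31, leaves it about the same in 37 and raises it in 32; this step is among the 31 with the lower barrier; in SMD acetonitrile lowers this step's barrier.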